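I begin at the reactant end of the path, where every bond stands as drawn. The step as drawn is `COC(OC)[C@@:6]1(C)[C:5](=O)[CH:8]=[C:1]1C>>COC(OC)/[C:6](C)=[C:1](\C)[CH:8]=[C:5]=O`. As drawn, from left to right, this step is an electrocyclic ring opening of a cyclobutenone to a vinylketene.

The reactant has a four-membered ring. Its ring atoms are C1, C5, C6 and C8. C5 and C6 are neighbours in the ring, and C6 also neighbours C1. C8 links C5 to C1. C5 carries the carbonyl oxygen. C6 carries a methyl group and a dimethoxymethyl group. C1 carries a methyl group. C8 carries one hydrogen. C1 and C8 are joined by the ring double bond.

Now I compare the two sides of the arrow. One bond breaks: C5-C6. That cut opens the ring, and I commit to it as the bond to follow. C5-C8 rises to a double bond. C1-C6 rises to a double bond. C8-C1 drops to a single bond. In the drawn product an open chain runs from C6 through C1 and C8 to C5, and the oxygen stays on C5. The methyl group on C1 and the two substituents on C6 stay in place in the drawn product.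

Those are the structures, and I can now walk the path. I fix my terms. Throughout, energies are given in electronic energy at B3LYP-D3(BJ)/def2-SVP in the gas phase and a barrier is counted from the minimum at the reactant end of the path, unless something else is named. And by bond order is meant the Wiberg bond order in the IAO basis.

I look at C5-C6 on the climb. The point at 27% of the stretch of the path in which the bonds change has an electronic energy at B3LYP-D3(BJ)/def2-SVP in the gas phase of 18.2 kcal/mol above the minimum at the reactant end of the path, with 1.81 Å for C5-C6 (bond order 0.73).

Where along the stretch is C5-C6 half changed? C5-C6 is half changed at 52% of the stretch of the path in which the bonds change.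

Where does the transition state lie? The transition state lies at 59% of that stretch.

How high does that saddle point stand? The climb comes out as a 27.6 kcal/mol barrier in electronic energy above the minimum at the reactant end of the path at B3LYP-D3(BJ)/def2-SVP in the gas phase. Beside it stands a 31.1 kcal/mol barrier in electronic energy above the minimum at the reactant end of the path at ωB97M-V/def2-TZVP//B3LYP-D3(BJ)/def2-SVP in the gas phase.

How far has the bond change come at that saddle point? Judged by how far the bond change has come at the transition state, 61% (under 40% early, over 60% late), the transition state is late; the per cent of the stretch says where it lies on the way, which is another measure. Along the path the bonds change in one stage.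

Then I stay with C5-C6. The point at 76% of the stretch of the path in which the bonds change has an electronic energy at B3LYP-D3(BJ)/def2-SVP in the gas phase of 25.2 kcal/mol above the minimum at the reactant end of the path, with 2.33 Å for C5-C6 (bond order 0.21).

From the point at 76% of that stretch the energy has 24.1 kcal/mol yet to fall to the minimum at the product end of the path. The calculation gives a reaction energy of 1.1 kcal/mol in electronic energy between the minima at the two ends of the path at B3LYP-D3(BJ)/def2-SVP in the gas phase.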